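`N[c:5]1[cH:9][cH:7][c:2](O)[nH:8]1`

Two bonds carry this step. C7-H7 breaks and C2-H7 forms. I write the whole change down as `N[c:5]1[cH:9][cH:7][c:2](O)[nH:8]1>>N[C+:5]1[CH:9]=[C-:7][C@H:2](O)[NH:8]1`.

I start from `N[c:5]1[cH:9][cH:7][c:2](O)[nH:8]1`. It is a five-membered ring. C2 bears the hydroxyl group. C5 bears the amino group. N8 links C2 and C5. C7 is the ring neighbour of C2, and H7 stands on C7. So the hydrogen moves from one carbon to the carbon next to it.

What does that leave? In `N[C+:5]1[CH:9]=[C-:7][C@H:2](O)[NH:8]1` C2 has four single bonds: to the former H7, to the hydroxyl oxygen, to N8 and to C7. C7 has given up its hydrogen and is drawn with a negative charge. C5 is drawn with a positive charge. The product is drawn with separated charges inside the ring.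

At the saddle point the reacting atoms C7, H7 and C2 form a ring of three atoms. I commit to that picture and move on.

Now I need energies, and a convention comes with them: what follows is electronic energy at B3LYP-D3(BJ)/def2-SVP in the gas phase wherever nothing else is named, with each barrier counted from the minimum at the reactant end of the path. Saddle point and minima were optimised there, and the other levels are single points on those structures.

How high is the climb? For the geometry's own level the calculation gives a 68.3 kcal/mol barrier in electronic energy above the minimum at the reactant end of the path at B3LYP-D3(BJ)/def2-SVP in the gas phase. Where does the path end? The calculation gives a reaction energy of 51.6 kcal/mol in electronic energy between the minima at the two ends of the path at B3LYP-D3(BJ)/def2-SVP in the gas phase.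

What does the dispersion term do to the barrier? The calculation says that at B3LYP-D3(BJ)/def2-SVP, in electronic energy, the D3(BJ) dispersion term moves the barrier, counted from the minimum at the reactant end of the path, by 0.0 kcal/mol, which counts as about the same.

Next functional, next basis set. How far does the number move? Here going from B3LYP-D3(BJ)/def2-SVP to M06-2X/def2-TZVP//B3LYP-D3(BJ)/def2-SVP, in electronic energy in the gas phase, moves the barrier, counted from the minimum at the reactant end of the path, by 0.9 kcal/mol, which counts as about the same. For the ends of the path the calculation gives a reaction energy of 51.1 kcal/mol in electronic energy between the minima at the two ends of the path at M06-2X/def2-TZVP//B3LYP-D3(BJ)/def2-SVP in the gas phase.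

One functional remains. Here going from B3LYP-D3(BJ)/def2-SVP to ωB97M-V/def2-TZVP//B3LYP-D3(BJ)/def2-SVP, in electronic energy in the gas phase, lowers the barrier, counted from the minimum at the reactant end of the path, by 3.0 kcal/mol. For the ends of the path the calculation gives a reaction energy of 48.2 kcal/mol in electronic energy between the minima at the two ends of the path at ωB97M-V/def2-TZVP//B3LYP-D3(BJ)/def2-SVP in the gas phase.

I set the barriers side by side: with the saddle point and the minima on both sides kept as optimised at B3LYP-D3(BJ)/def2-SVP, the barrier in electronic energy above the minimum at the reactant end of the path in the gas phase comes to 68.3 kcal/mol at B3LYP/def2-SVP, 67.4 kcal/mol at M06-2X/def2-TZVP, 65.2 kcal/mol at ωB97M-V/def2-TZVP and 68.3 kcal/mol at B3LYP-D3(BJ)/def2-SVP.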